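How high is the barrier of this step, and how far does the number differ from one level to the next?

Let us look at the groups on the reacting atoms in `CO[CH2:2][C@H:8](C#N)[O:3][C:5](C)=[O:9]>>CO/[CH:2]=[CH:8]/C#N.C[C:5](=[O:3])[OH:9]`. C8 carries the cyano group and the ester oxygen O3. Its neighbour C2 carries the methoxy group and the hydrogen H2. O3 is bonded to C5, and C5 carries a methyl group and the carbonyl oxygen O9.

Now read across the arrow. H2-C2 breaks, and H2-O9 is the new bond. C8-O3 breaks as well. C2-C8 rises to a double bond, O3-C5 rises to a double bond, and C5-O9 drops to a single bond. The step drawn here, read from left to right, is an ester pyrolysis (syn elimination of an acid from a carboxylic or carbonic ester). At the saddle point the reacting atoms form a ring of six atoms: C2, H2, O9, C5, O3 and C8.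

The saddle point and the minima on both sides were optimised at B3LYP-D3(BJ)/def2-SVP, and every other level here is a single point on those geometries. What does the barrier come to at the geometry's own level? What do the other levels give? And how large is each shift?

Here the level is B3LYP-D3(BJ)/def2-SVP in the gas phase, energies are told in electronic energy and a barrier is measured from the reactant at its lowest located minimum, save where something else is named. For this saddle point the calculation gives a 49.2 kcal/mol barrier above the reactant at its lowest located minimum, in electronic energy at B3LYP-D3(BJ)/def2-SVP in the gas phase. The first single point keeps the basis set and comes to a 49.3 kcal/mol barrier above the reactant at its lowest located minimum, in electronic energy at B3LYP/def2-SVP//B3LYP-D3(BJ)/def2-SVP in the gas phase. A change of basis set brings a 51.5 kcal/mol barrier above the reactant at its lowest located minimum, in electronic energy at B3LYP-D3(BJ)/6-31G(d)//B3LYP-D3(BJ)/def2-SVP in the gas phase. Two levels with other functionals remain. The first of them yields a 58.0 kcal/mol barrier above the reactant at its lowest located minimum, in electronic energy at M06-2X/def2-TZVP//B3LYP-D3(BJ)/def2-SVP in the gas phase. The second one yields a 55.6 kcal/mol barrier above the reactant at its lowest located minimum, in electronic energy at ωB97X-D/def2-SVP//B3LYP-D3(BJ)/def2-SVP in the gas phase.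

What about the two sides of the step, each molecule taken on its own? The geometry's own level has a reaction energy of 6.1 kcal/mol between the separate, relaxed molecules of the two sides, in electronic energy at B3LYP-D3(BJ)/def2-SVP in the gas phase. Next, in the same order, stand a reaction energy of 1.4 kcal/mol between the separate, relaxed molecules of the two sides, in electronic energy at B3LYP/def2-SVP//B3LYP-D3(BJ)/def2-SVP in the gas phase and a reaction energy of 9.3 kcal/mol between the separate, relaxed molecules of the two sides, in electronic energy at B3LYP-D3(BJ)/6-31G(d)//B3LYP-D3(BJ)/def2-SVP in the gas phase. The remaining pair of single points has a reaction energy of 4.7 kcal/mol between the separate, relaxed molecules of the two sides, in electronic energy at M06-2X/def2-TZVP//B3LYP-D3(BJ)/def2-SVP in the gas phase and a reaction energy of 7.6 kcal/mol between the separate, relaxed molecules of the two sides, in electronic energy at ωB97X-D/def2-SVP//B3LYP-D3(BJ)/def2-SVP in the gas phase.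

Back to the barrier, with each single point set against the geometry's own level, in the order used so far. Take the level with the same basis set. In electronic energy in the gas phase, the change from B3LYP-D3(BJ)/def2-SVP to B3LYP/def2-SVP//B3LYP-D3(BJ)/def2-SVP moves the barrier, counted from the reactant at its lowest located minimum, by 0.1 kcal/mol: the two values count as about the same. Then comes the change of basis set. In electronic energy in the gas phase, the change from B3LYP-D3(BJ)/def2-SVP to B3LYP-D3(BJ)/6-31G(d)//B3LYP-D3(BJ)/def2-SVP raises the barrier, counted from the reactant at its lowest located minimum, by 2.3 kcal/mol. The two levels with other functionals close the round. In electronic energy in the gas phase, the change from B3LYP-D3(BJ)/def2-SVP to M06-2X/def2-TZVP//B3LYP-D3(BJ)/def2-SVP raises the barrier, counted from the reactant at its lowest located minimum, by 8.8 kcal/mol. In electronic energy in the gas phase, the change from B3LYP-D3(BJ)/def2-SVP to ωB97X-D/def2-SVP//B3LYP-D3(BJ)/def2-SVP raises the barrier, counted from the reactant at its lowest located minimum, by 6.4 kcal/mol.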